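The fork: `CC=[N+]=[N-]` and `C#CCOC(C)(C)C` are the starting pair on both paths, and the two paths differ in which end of the triple bond meets which end of the three-atom chain. Labelled, the chain is `C[CH:3]=[N+:1]=[N-:5]`: C3 carries the methyl group and one hydrogen, N1 sits in the middle with the formal plus charge, and N5 is the terminal atom with the formal minus charge. The partner is `CC(C)(C)OC[C:8]#[CH:4]`: C4 is the terminal carbon with its one hydrogen, and C8 is the inner carbon, joined to the methylene that leads on to the tert-butoxy group. Keep those two carbons straight, since everything below hangs on them.

One way to join them is drawn here: `C[CH:3]=[N+:1]=[N-:5].CC(C)(C)OC[C:8]#[CH:4]>>CC(C)(C)OC[C:8]1=[CH:4][C@H:3](C)[N:1]=[N:5]1`. C3-C4 and N5-C8 form. In the product, C8 and its side chain are bonded to N5, while C4 stands between C3 and C8.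

The rival way is this one: `C[CH:3]=[N+:1]=[N-:5].CC(C)(C)OC[C:8]#[CH:4]>>CC(C)(C)OC[C:8]1=[CH:4][N:5]=[N:1][C@H:3]1C`. Here C3-C8 and N5-C4 form. In that product, `C[C@@H:3]1[N:1]=[N:5][CH:4]=[C:8]1COC(C)(C)C`, C8 and its side chain are bonded to C3, the carbon with the methyl group, while C4 is bonded to N5.

The two paths share a good deal. Two bonds form on each, and each product has a ring of five atoms: C3, N1, N5, C8 and C4. On each, C3-N1 drops to a single bond and C4-C8 drops to a double bond. The difference is the pairing of the ends.

Open points to work through: how long are the forming bonds at each transition state, how high is each barrier, and what do C4 and C8 look like at the two saddle points?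

At each transition state the reacting atoms form a ring of five atoms. Take the pairing of C3 with C4 and N5 with C8: the optimised structure has C3-C4 at 2.23 Å and N5-C8 at 2.41 Å at the transition state of the substituted carbon at nitrogen path. Now the pairing of C3 with C8 and N5 with C4: this saddle point has C3-C8 at 2.28 Å and N5-C4 at 2.32 Å at the transition state of the substituted carbon at carbon path.

Energies come next, and the convention needs writing down: unless something else is named, barriers are counted from the separated molecules and given in electronic energy, in the gas phase, at ωB97M-V/def2-TZVP//B3LYP-D3(BJ)/def2-SVP. For the two barriers, going from the substituted carbon at carbon path to the substituted carbon at nitrogen path lowers the barrier in electronic energy above the separated molecules at ωB97M-V/def2-TZVP//B3LYP-D3(BJ)/def2-SVP in the gas phase by 1.3 kcal/mol, from 13.7 kcal/mol to 12.4 kcal/mol. On that gap, the substituted carbon at nitrogen path is favoured over the substituted carbon at carbon path, of the paths computed.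

What about the far end of each path, the two ring products against the starting pair? In the calculation, the reaction energy in electronic energy between the separate, relaxed molecules of the two sides at ωB97M-V/def2-TZVP//B3LYP-D3(BJ)/def2-SVP in the gas phase on the substituted carbon at carbon path, -61.1 kcal/mol, and that on the substituted carbon at nitrogen path, -61.8 kcal/mol, are about the same.

What sets the two transition states apart? Convention again, for these notes: by bond order is meant the Wiberg bond order in the IAO basis, by charge the IAO charge, at B3LYP-D3(BJ)/def2-SVP. On position along the path, the transition state is early in both paths. Among the atoms of the chain, the two paths are about the same in the charge on C3 and the charge on N5, all at the transition state.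

That leaves the two carbons of the triple bond, the atoms that swap partners. Where C4 meets C3 and C8 meets N5, the structure carries a charge of -0.25 e on C4 at the transition state of the substituted carbon at nitrogen path and a charge of -0.07 e on C8. Where C4 meets N5 and C8 meets C3, it carries a charge of -0.25 e on C4 at the transition state of the substituted carbon at carbon path and a charge of -0.09 e on C8.

One further pair of barrier values belongs beside the gap: the barrier in electronic energy above the separated molecules at B3LYP-D3(BJ)/def2-SVP in the gas phase on the substituted carbon at carbon path, 9.5 kcal/mol, and that on the substituted carbon at nitrogen path, 9.2 kcal/mol, are about the same.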